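The question is how high the barrier of the step `CC[N+:7](=[CH2:2])[O-:8].COCC[C:9]#[CH:6]>>CC[N:7]1[CH2:2][C:9](CCOC)=[CH:6][O:8]1` is, how long the two forming bonds are at its transition state, and where on the path that transition state stands.

The forecaster thought of C2, N7 and O8 as a dipole that should add across the triple bond C9-C6 and close a ring of five atoms. The step drawn here, read from left to right, is a 1,3-dipolar cycloaddition of a nitrone to an alkyne. Partner A is `[CH2:2]=[N+:7]([O-:8])CC`, which bears C2, N7 and O8, and partner B is `[CH:6]#[C:9]CCOC`, which bears C6 and C9.

In partner A, C2 is a methylene end doubly bonded to N7, N7 carries the ethyl group and a formal positive charge, and O8 carries a formal negative charge. In partner B, C9 bears the methoxyethyl chain and C6 is the terminal carbon with its hydrogen. Two bonds form, C2-C9 and O8-C6. C2-N7 drops to a single bond, and C9-C6 is a double bond in the product. The product ring holds N7, C2, C9, C6 and O8, with the ethyl group on N7 and the chain on C9.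

From these structures the forecaster judged that neither the ethyl group nor the chain would polarize the step strongly. It reasoned that the triple bond would be stiff, and that bending it toward the transition geometry would cost energy. The forecaster concluded that the barrier should therefore stand somewhat above that of the matching addition to a double bond. For the lengths, the forecaster reasoned that the carbon-carbon bond would have the better orbital overlap, and that the chain on C9 would push C2-C9 somewhat longer. The two forming distances should lie close together. The forecaster pictured the whole geometry roughly midway between the reactants and the cyclic product, and it concluded that the position would be central.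

Now to the saddle point itself. The optimised structure has a C2-C9 distance of 2.18 Å at the transition state. The forecast of 2.22 Å for C2-C9 turned out 0.04 Å too long, which counts as a hit. Across the oxygen side of the ring in the making, the same structure has an O8-C6 distance of 2.10 Å. The forecast of 2.24 Å for O8-C6 turned out 0.14 Å too long, which counts as a hit. In the finished ring these contacts have become bonds, with a C2-C9 distance of 1.51 Å at the product end of the path and an O8-C6 distance of 1.36 Å.

The next question is the height of the step. Unless something else is named, an energy here is an electronic energy at ωB97X-D/def2-TZVP on geometries from B3LYP-D3(BJ)/def2-SVP in the gas phase and a barrier is counted from the separated molecules. Going from the two molecules to the ring, the calculation gives a reaction energy that comes to -46.7 kcal/mol in electronic energy between the separate, relaxed molecules of the two sides at ωB97X-D/def2-TZVP//B3LYP-D3(BJ)/def2-SVP in the gas phase. For the climb to the saddle point, one set of structures, the saddle point and the minima on both sides as optimised at B3LYP-D3(BJ)/def2-SVP, gives a barrier in electronic energy above the separated molecules in the gas phase of 9.4 kcal/mol at B3LYP-D3(BJ)/def2-SVP, 18.2 kcal/mol at B3LYP/6-31G(d), 15.4 kcal/mol at B3LYP-D3(BJ)/def2-TZVP, 15.8 kcal/mol at ωB97X-D/6-311+G(d,p) and 17.3 kcal/mol at ωB97X-D/def2-TZVP. The blind forecast of 17.5 kcal/mol for the barrier in electronic energy above the separated molecules at ωB97X-D/def2-TZVP//B3LYP-D3(BJ)/def2-SVP in the gas phase turned out 0.2 kcal/mol too high, which counts as a hit.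

How do the two partners meet in orbital terms? Partner A has the HOMO of partner A at -6.1 eV at B3LYP-D3(BJ)/def2-SVP and the LUMO of partner A at -0.7 eV at B3LYP-D3(BJ)/def2-SVP. Partner B has the HOMO of partner B at -7.0 eV at B3LYP-D3(BJ)/def2-SVP and the LUMO of partner B at 0.9 eV at B3LYP-D3(BJ)/def2-SVP. The gap from the HOMO of partner A to the LUMO of partner B at B3LYP-D3(BJ)/def2-SVP, 7.0 eV, is larger than the gap from the HOMO of partner B to the LUMO of partner A at B3LYP-D3(BJ)/def2-SVP, 6.3 eV. What each partner pays to deform comes next, and the electronic distortion energy of partner A at B3LYP-D3(BJ)/def2-SVP in the gas phase, 12.3 kcal/mol, and that of partner B, 13.1 kcal/mol, are about the same. Against these costs stands an electronic interaction energy of -16.1 kcal/mol between the two distorted partners at the transition state at B3LYP-D3(BJ)/def2-SVP in the gas phase.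

The remaining point is the place of the saddle point on the path. By bond order is meant the Wiberg bond order in the IAO basis, at B3LYP-D3(BJ)/def2-SVP. The bond order of C2-C9 at the transition state, 0.35, and that of O8-C6, 0.33, are about the same. The bonds that the partners bring along stand at a bond order of 1.40 for C2-N7 at the transition state, a bond order of 2.48 for C9-C6 and a bond order of 1.23 for N7-O8. C2-C9 has made 35% of its change in bond order, and O8-C6 has made 30% of its change in bond order. The two forming bonds have made 32% of their change in bond order on average, with a synchronicity of 0.92 at the transition state. Along the path the bonds change in one stage. The blind forecast that the transition state would be central does not hold: the saddle point is early.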